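`O=c1o[cH:9][cH:6][cH:2][cH:1]1.c1cc([CH:8]=[CH2:3])ccn1>>O=C1O[C@H:9]2[CH:6]=[CH:2][C@@H:1]1[CH2:3][C@H:8]2c1ccncc1`

`O=c1o[cH:9][cH:6][cH:2][cH:1]1.C1CC1[CH:8]=[CH2:3]>>O=C1O[C@H:9]2[CH:6]=[CH:2][C@@H:1]1[CH2:3][C@H:8]2C1CC1`

Taken from left to right as drawn, the one reaction is a Diels-Alder reaction of a 2-pyrone with an alkene and so is the other.

The left-hand side of both the 4-pyridyl member and the cyclopropyl member holds the same pyrone, a six-membered ring that runs from the ring oxygen through C9, C6, C2 and C1 to the carbonyl carbon. Beside it stands an alkene, with the terminal methylene carbon C3 doubly bonded to C8. The right-hand side of each reaction is one bridged bicyclic molecule. Two carbon-carbon bonds are new there, C1-C3 and C9-C8, and they close a six-membered carbocycle of C1, C2, C6, C9, C8 and C3. C1 and C9 are now the bridgeheads, joined by three two-atom bridges: the carbonyl carbon with the ring oxygen, C2 with C6, and C3 with C8. C3-C8, C1-C2 and C6-C9 each drop to a single bond, and C2-C6 rises to a double bond. No bond is lost outright. The one group that differs stands on C8: a pyridine ring in the 4-pyridyl member, bound through the carbon opposite the ring nitrogen, and a three-membered carbon ring in the cyclopropyl member. On both sides it stands directly on an atom whose bonds change: on the left-hand side C8 is the substituted end of the alkene, and on the right-hand side C8 is a ring carbon bonded to C3 and C9.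

Only the medium changes; the reaction energies stay electronic and at B3LYP-D3(BJ)/def2-SVP; the same structures, those optimised in the gas phase, are used in both media; reaction energies are ranked with their signs, the more negative being the lower, and not ranked at 1.0 kcal/mol or less apart; for both members the reaction energy is taken between the separate, relaxed molecules of the two sides, right-hand side less left-hand side. The reaction energies in the gas phase are -23.3 kcal/mol (the 4-pyridyl member) and -25.5 kcal/mol (the cyclopropyl member): a difference of 2.2 kcal/mol, and the cyclopropyl member lies lower. The 4-pyridyl member has a reaction energy of -22.4 kcal/mol in a conductor-like polarizable continuum model of acetonitrile, the cyclopropyl member one of -24.5 kcal/mol, so that the cyclopropyl member lies 2.1 kcal/mol lower. Subtracting the 4-pyridyl member's reaction energy from the cyclopropyl member's gives the energy of a formal exchange: the cyclopropyl member's reaction forwards, the 4-pyridyl member's backwards. The step from the gas phase to the conductor-like model of acetonitrile changes the reaction energy of the 4-pyridyl member by +0.9 kcal/mol and that of the cyclopropyl member by +1.0 kcal/mol: the difference goes from -2.2 kcal/mol to -2.1 kcal/mol, a change of 0.1 kcal/mol. For 178 pairs from 125 reactions of the class, one reaction energy shifts by 1.0 kcal/mol and a pair's difference by 0.4 kcal/mol (median sizes); in eight pairs out of ten the difference changes by 0.8 kcal/mol at most; a lower member is named in the gas phase in 124 pairs; in the conductor-like model of acetonitrile that member stays lower in 115, gives way in none, and the call is too close in 9; this pair was itself counted. In the case of one more pair from this class, the difference in the conductor-like model of acetonitrile can be put equal to the one in the gas phase, a rule that is off by 0.8 kcal/mol or less eight times out of ten; the lower member stays the lower in 115 of 124 pairs that can be ranked; the 0.4 kcal/mol of a difference compares with 1.0 kcal/mol for a reaction energy on its own: at least double; the counts compare one setting with the other and give no verdict on the continuum model. Held against that rule, this pair's difference changes by 0.1 kcal/mol, within the rule's 0.8 kcal/mol; in the gas phase as in the conductor-like model of acetonitrile, the lower reaction energy belongs to the cyclopropyl member.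

How often such an estimate holds was counted on some computed cases of the class; for further cases it may hold less often.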